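Let us put the two reactants on the board side by side: `[O:9]=[C:10]1[CH:4]=[C:7](c2ccccc2)[O:2][C:8]1=[O:5]` and `CC(=O)N(C)[C:7]1=[CH:4][C:10](=[O:9])[C:8](=[O:5])[O:2]1`. Each is a five-membered ring of O2, C7, C4, C10 and C8. There is a carbonyl at C10 and another at C8, and a double bond joins C7 to C4. The one change is the group on C7: phenyl in the first drawing, acetyl(methyl)amino in the second.

Now we follow the atoms. O2-C8 and C8-C10 break, C8 leaves with O5 as carbon monoxide, and the open chains `[O:9]=[C:10]=[CH:4][C:7](=[O:2])c1ccccc1` and `CC(=O)N(C)[C:7](=[O:2])[CH:4]=[C:10]=[O:9]` stay behind. O2-C7 rises to a double bond, C4-C7 drops to a single bond, C10-C4 rises to a double bond, and C8-O5 rises to a triple bond. The group we have changed sits on a reacting atom: no bond breaks at C7, yet both of its ring bonds change.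

What should that do? The forecaster reasoned that a group pushing electron density into C7 would support the emerging carbonyl there, much as a nitrogen supports an amide carbonyl. It reasoned that the acetyl(methyl)amino group would do this even with its acetyl tempering the nitrogen lone pair. The forecaster thought phenyl would be a weaker, more neutral conjugating group. The forecaster expected the acetyl(methyl)amino member to have the lower barrier, and it expected the acetyl on nitrogen to limit the gap.

What follows is electronic energy at ωB97M-V/def2-TZVP on geometries from B3LYP-D3(BJ)/def2-SVP in the gas phase wherever nothing else is named, with each barrier counted from the reactant at its lowest located minimum. The blind forecast that the acetyl(methyl)amino member would have the lower barrier holds: the barrier in electronic energy above the reactant at its lowest located minimum at ωB97M-V/def2-TZVP//B3LYP-D3(BJ)/def2-SVP in the gas phase for the phenyl member, 28.3 kcal/mol, is higher than that for the acetyl(methyl)amino member, 22.9 kcal/mol. As for the margin, the blind forecast of 3.0 kcal/mol for the gap by which the acetyl(methyl)amino member would lie below the other, both barriers taken in electronic energy above the reactant at its lowest located minimum at ωB97M-V/def2-TZVP//B3LYP-D3(BJ)/def2-SVP in the gas phase, came out 2.4 kcal/mol too small. Going from one member to the other, the barrier in electronic energy above the reactant at its lowest located minimum at ωB97M-V/def2-TZVP//B3LYP-D3(BJ)/def2-SVP in the gas phase of the phenyl member lies 5.4 kcal/mol above that of the acetyl(methyl)amino member.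

Let us now look at each transition state, one bond at a time. Bond orders are Wiberg bond orders in the IAO basis and charges are IAO charges, at B3LYP-D3(BJ)/def2-SVP. O2 is the ring atom bonded to C7. We therefore ask about O2-C8 and set C8-C10 beside it. O2-C8 is further along than C8-C10 at the transition state of the phenyl member, and at the transition state of the acetyl(methyl)amino member, O2-C8 is further along than C8-C10. Along the path, the transition state is late in both members. The two members are about the same in the O2-C8 distance, the C8-C10 distance, the charge on C8 and the charge on C10, all at the transition state.

We turn to the oxygen itself. On this atom, the charge on O2 at the transition state of the phenyl member, -0.42 e, is more positive than that at the transition state of the acetyl(methyl)amino member, -0.46 e.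

Where does the step end, once carbon monoxide has gone? At that end, the reaction energy in electronic energy between the separate, relaxed molecules of the two sides at ωB97M-V/def2-TZVP//B3LYP-D3(BJ)/def2-SVP in the gas phase for the phenyl member, 14.5 kcal/mol, is higher than that for the acetyl(methyl)amino member, 8.3 kcal/mol.

We come back to the two barriers once more, now on the level of the geometries. There, the barrier in electronic energy above the reactant at its lowest located minimum at B3LYP-D3(BJ)/def2-SVP in the gas phase for the phenyl member, 28.5 kcal/mol, is higher than that for the acetyl(methyl)amino member, 23.6 kcal/mol.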